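`C[N+:5](=[CH2:8])[CH2-:7].C[C:4](C)=[CH:1]C1CC1`

The ring in which the bonds change has five atoms, C7, N5, C8, C4 and C1, and the reaction as drawn is `C[N+:5](=[CH2:8])[CH2-:7].C[C:4](C)=[CH:1]C1CC1>>C[N:5]1[CH2:8][C:4](C)(C)[C@@H:1](C2CC2)[CH2:7]1`. As drawn, from left to right, this step is a 1,3-dipolar cycloaddition of an azomethine ylide to an alkene.

The ylide `C[N+:5](=[CH2:8])[CH2-:7]` holds three of these atoms. N5 bears a methyl group and a positive formal charge and is double-bonded to C8, while C7 is a methylene end with a negative formal charge, joined to N5 by a single bond. The alkene `C[C:4](C)=[CH:1]C1CC1` holds the other two: C4 carries two methyl groups, and C1 carries one hydrogen and the cyclopropyl ring, which stays intact in the drawing. The drawn product is `C[N:5]1[CH2:8][C:4](C)(C)[C@@H:1](C2CC2)[CH2:7]1`. In it N5 is neutral and still bears its methyl group, and the ring runs from N5 through C8, C4 and C1 to C7 and back to N5. Two bonds form, C8-C4 and C7-C1. The C4-C1 double bond drops to a single bond, and so does the C8-N5 double bond. N5-C7 is drawn single on both sides. The path told here is the endo one, with the cyclopropyl group as the reference group.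

Unless something else is named, an energy here is an electronic energy at B3LYP-D3(BJ)/def2-SVP in the gas phase and a barrier is counted from the complex of the two partners. The bond orders are of Wiberg's kind, in the IAO basis. The atom pairs to watch are C8 with C4 and C7 with C1. The point at 4% of the stretch of the path in which the bonds change has an electronic energy at B3LYP-D3(BJ)/def2-SVP in the gas phase of 3.5 kcal/mol above the complex of the two partners, with 2.89 Å for C8-C4 (bond order 0.06), 2.87 Å for C7-C1 (0.06).

Where does the transition state lie? The transition state is reached at 39% of the stretch of the path in which the bonds change. The calculation puts the climb to this saddle point at a barrier of 7.0 kcal/mol above the complex of the two partners, in electronic energy at B3LYP-D3(BJ)/def2-SVP in the gas phase. Beside it stands a barrier of 9.2 kcal/mol above the complex of the two partners, in electronic energy at ωB97M-V/def2-TZVP//B3LYP-D3(BJ)/def2-SVP in the gas phase.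

How far have the two forming bonds come at that saddle point? The two forming bonds have made 26% of their change in bond order at the transition state, on average: by that measure (under 40% early, over 60% late) it is early; where it lies on the way, in per cent of the stretch, is another measure.

Do C7-C1 and C8-C4 change together, or one after the other? Along the path C7-C1 and C8-C4 change together. Counted bond by bond, C7-C1 has made half of its change by 55% of the stretch of the path in which the bonds change, and C8-C4 has made half of its change by 56% of that stretch. The path runs in one stage.

C8-C4 and C7-C1 are again the bonds to read. The point at 100% of the stretch of the path in which the bonds change has an electronic energy at B3LYP-D3(BJ)/def2-SVP in the gas phase of 42.9 kcal/mol below the complex of the two partners, with 1.71 Å for C8-C4 (bond order 0.91), 1.70 Å for C7-C1 (0.92).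

The point at 100% of that stretch is not the path's end: its energy stands 11.1 kcal/mol above the minimum at the product end of the path. The step as a whole carries a -54.0 kcal/mol reaction energy between the minima at the two ends of the path, in electronic energy at B3LYP-D3(BJ)/def2-SVP in the gas phase.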